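Which groups stand on or next to the reacting atoms in `O=c1o[cH:9][cH:3][c:6](C(F)(F)F)[cH:2]1.FC(F)(F)[C:8]#[CH:5]>>O=C1O[C@H:9]2[CH:3]=[C:6](C(F)(F)F)[C@@H:2]1[CH:5]=[C:8]2C(F)(F)F`? The six-membered ring of `O=c1[cH:2][c:6](C(F)(F)F)[cH:3][cH:9]o1` holds one ring oxygen and one carbonyl carbon, bonded to each other, and four labelled carbons run from that oxygen round to the carbonyl carbon in the order C9, C3, C6, C2. C9 carries a hydrogen and is bonded to the ring oxygen. C2 carries a hydrogen and is bonded to the carbonyl carbon. The trifluoromethyl group stands on C6, the ring neighbour of C2, and C3, the ring neighbour of C9, carries a hydrogen.

What does the other molecule bring? In `[CH:5]#[C:8]C(F)(F)F` the two carbons of the triple bond differ: C8 bears a second trifluoromethyl group and C5 bears a hydrogen.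

The step drawn here, read from left to right, is a Diels-Alder reaction of a 2-pyrone with an alkyne.

Which atoms join? Two bonds form: C2-C5 forms at one end of the ring's reacting span, and C9-C8 forms at the other. The hydrogen-bearing alkyne carbon thus joins the ring carbon bonded to the carbonyl carbon, and the alkyne carbon with the trifluoromethyl group joins the ring carbon bonded to the ring oxygen.

What happens to the bonds already there? C5-C8 goes from a triple bond to a double bond. C3-C9 drops to a single bond, and so does C2-C6. C6-C3 rises to a double bond. The drawn step marks no bond as broken.

What stands at the end? The product is `O=C1O[C@H:9]2[CH:3]=[C:6](C(F)(F)F)[C@@H:2]1[CH:5]=[C:8]2C(F)(F)F`, a bicycle with C2 and C9 as its bridgeheads. Three bridges of two atoms each connect them: the carbonyl carbon with the ring oxygen, C6 with C3, and C5 with C8. C2 and C9 each keep one hydrogen, and the trifluoromethyl groups remain on C6 and C8, now both carbons of double bonds.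

At B3LYP-D3(BJ)/def2-SVP in the gas phase: electronic energies, counted from the complex of the two partners; a bond's progress is the share made of its change in Wiberg bond order between the path's two ends. The step has a barrier of 21.6 kcal/mol and a reaction energy of -38.2 kcal/mol. The saddle point in numbers: C2-C5 2.25 Å (bond order 0.32) and C9-C8 2.25 Å (bond order 0.30). The 157 steps of its class, computed alike, have a median of 33% for how far the two forming bonds have come at the saddle point, and eight of ten lie between 31% and 35%; here it is 31% on the mean: this step lies at the lower edge of that span, within a point of its end. Up to a reaction energy of -31.9 kcal/mol, their median, these steps make up the more downhill half, with saddle points at a median of 32%; the other half at 34%: in this class the bonds have come less far at the saddle points of the more downhill steps; this step is of the more downhill half. Three classes computed alike, in the order of their median reaction energies, each with that median and with the median of how far the bonds have come at its saddle points: 33 steps of the kind a transfer of two hydrogens from a dihydroarene to an alkene, drawn as one step: -39.0 kcal/mol, 40%; this step's own class, 157 steps: -31.9 kcal/mol, 33%; 208 steps of the kind an ester pyrolysis (syn elimination of an acid from a carboxylic or carbonic ester): +8.8 kcal/mol, 53%. On a next step of this step's class allow for 2 points to either side of the class's median: eight of ten or more of its steps lie within that; less far the more downhill that next step is.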